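`CC[C@@:8]1(c2ccccc2OC)[CH2:7][C:3](=O)[O:5]1`

An ethyl group and an aryl ring sit on the reacting carbon C8, a methylene group is the reacting carbon C7 next to it, and a carbonyl oxygen sits on the reacting carbon C3, in the step as drawn: `CC[C@@:8]1(c2ccccc2OC)[CH2:7][C:3](=O)[O:5]1>>CC[C:8](c1ccccc1OC)=[CH2:7].O=[C:3]=[O:5]`.

As drawn, from left to right, this step is a loss of carbon dioxide from a beta-lactone ([2+2] cycloreversion to an alkene).

What is the molecule on the left? It is `CC[C@@:8]1(c2ccccc2OC)[CH2:7][C:3](=O)[O:5]1`, a beta-lactone. The ring of this lactone has four atoms. The ring runs C8, C7, C3, O5 and back to C8. The aryl ring is a benzene ring with a methoxy group ortho to its bond to C8. C8 is a stereocentre in this drawing.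

What stands on the right? Two molecules stand there. The alkene `[CH2:7]=[C:8](CC)c1ccccc1OC` is an aryl-substituted butene whose terminal methylene carbon is C7, and C8 is the alkene carbon that holds the aryl ring. C8 is no stereocentre in this alkene. The second molecule, `O=[C:3]=[O:5]`, is carbon dioxide, with C3 as its central carbon and O5 as one of its two oxygens.

Which bonds are gone on the product side? C7-C3 breaks, and C8-O5 breaks. These two ring bonds share no atom.

Which bonds are new on the product side? Two double bonds are new: C7-C8 rises to a double bond, and O5-C3 rises to a double bond. Each joins two atoms that the ring of the lactone already joined.

In this class one molecule becomes two; for both reaction energies the reactant side's energy is taken off the product side's: a difference between the separate, relaxed molecules of the two sides; the level is B3LYP-D3(BJ)/def2-SVP in the gas phase, for geometries and harmonic frequencies too.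

A correction of -2.6 kcal/mol leads from this step's reaction energy of -4.6 kcal/mol in electronic energy to -7.2 kcal/mol with zero-point energy.

Splitting one molecule into two turns some vibrations into free motion; each vibration holds zero-point energy even at absolute zero, and the product side carries less of that energy.

Whatever the class, over 8,144 computed steps in which one molecule becomes two, the largest with 24 non-hydrogen atoms, the middle one of the corrections is -3.8 kcal/mol; four in five stay between -5.0 kcal/mol and -2.4 kcal/mol; for a step whose class is not counted, that gives: electronic reaction energy less 3.8 kcal/mol, margin 1.4 kcal/mol.

Among 172 counted steps of this class the median correction is -2.6 kcal/mol; -3.2 kcal/mol to -2.3 kcal/mol holds four in five; this step's own correction lies inside that range.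

On a further step of the class the estimate of the reaction energy with zero-point energy is its electronic reaction energy less 2.6 kcal/mol, give or take 0.6 kcal/mol (how far that range reaches from its median); neither margin says how accurate a reaction energy is at this level: each measures the spread of the correction.

This step by the coarser rule: -8.4 kcal/mol, against -7.2 kcal/mol from the calculation, a gap of 1.2 kcal/mol, inside that rule's margin of 1.4 kcal/mol.

With the class's median, -4.6 kcal/mol less 2.6 kcal/mol, the estimate for this step, -7.2 kcal/mol, meets the computed value to the tenth; the nearer estimate is the class's.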